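Take `c1csc([C:4]#[N+:7][O-:2])c1.COC(=O)[C:9](Cl)=[CH2:5]>>COC(=O)[C@@:9]1(Cl)[C:4](c2cccs2)=[N:7][O:2][CH2:5]1`: two bonds have to be made, C4-C9 and O2-C5. No bond has to break outright as drawn. C9-C5 drops to a single bond, and C4-N7 drops to a double bond.

As drawn, from left to right, this step is a 1,3-dipolar cycloaddition of a nitrile oxide to an alkene.

Partner A is `[O-:2][N+:7]#[C:4]c1cccs1`, which bears O2, C4 and N7, and partner B is `[CH2:5]=[C:9](Cl)C(=O)OC`, which bears C5 and C9. Which groups sit on the reacting atoms? C4 carries the thiophene ring and is joined to N7, which in turn is joined to O2. C9 carries a chlorine atom and the ester group, while C5 is a methylene end. C4 and C9 therefore meet as two substituted carbons, and the new ring closes at the unsubstituted C5.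

Does an intermediate lie between the partners and the ring, or does one saddle point separate them? The path runs in one stage.

What do the new bonds look like at that saddle point? The optimised structure, with a single imaginary frequency of 434i cm-1, has 2.25 Å for C4-C9 and 2.07 Å for O2-C5 at the transition state. The product has C4-C9 at 1.52 Å at the product end of the path and O2-C5 at 1.44 Å.

How is the motion across the saddle point shared out? C4-C9 makes up 58% of the stretching of the two forming bonds in the imaginary mode, and O2-C5 makes up 42% of the stretching of the two forming bonds in the imaginary mode.

How far have the bonds come? The charges are IAO charges and the bond orders are of Wiberg's kind, in the IAO basis, at B3LYP-D3(BJ)/def2-SVP. In these terms, the bond order of C4-C9 at the transition state, 0.26, is smaller than that of O2-C5, 0.34. Across the pair, the two forming bonds have made 31% of their change in bond order on average at the transition state. Among the bonds already present in the partners, the structure shows a C4-N7 bond order of 2.05, a C9-C5 bond order of 1.51 and an O2-N7 bond order of 1.37.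

Where between reactants and product does this point lie? The saddle point is early.

Which partner gives electrons on the way there? Of the two orbital pairings, the gap from the HOMO of partner B to the LUMO of partner A at B3LYP-D3(BJ)/def2-SVP, 5.6 eV, is larger than the gap from the HOMO of partner A to the LUMO of partner B at B3LYP-D3(BJ)/def2-SVP, 4.7 eV. In the calculated structure, partner A has given up 0.05 e of charge at the transition state, and partner B has taken up 0.05 e of charge at the transition state.

What happens at O2 itself, the atom of partner A that ends up bonded to C5? The calculation places -0.35 e on O2 at the reactant end of the path, and then -0.28 e on O2 at the transition state.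

How high is the climb? Here the level is PBE0-D3(BJ)/def2-TZVP//B3LYP-D3(BJ)/def2-SVP in the gas phase, energies are told in enthalpy and a barrier is measured from the complex of the two partners, save where something else is named. The calculation gives a barrier of 14.2 kcal/mol in enthalpy above the complex of the two partners at PBE0-D3(BJ)/def2-TZVP//B3LYP-D3(BJ)/def2-SVP in the gas phase.

Where does the step end? The closed ring lies at a -35.2 kcal/mol reaction energy in enthalpy between the minima at the two ends of the path at PBE0-D3(BJ)/def2-TZVP//B3LYP-D3(BJ)/def2-SVP in the gas phase.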